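Reading `O=C1CC[N+:6](=[CH2:4])[N-:2]1.C[C:7]#[C:5]C1CCC1>>C[C:7]1=[C:5](C2CCC2)[CH2:4][N:6]2CCC(=O)[N:2]21` as drawn: C4 is an unsubstituted methylene end, double-bonded to N6, which carries the formal plus charge. N2 carries the formal minus charge, sits beside N6 in a five-membered ring and is bonded to the carbonyl carbon. On the alkyne, C7 bears a methyl group and C5 bears a cyclobutyl ring. The drawing needs two new bonds, C4-C5 and N2-C7, while C4-N6 drops to a single bond and C5-C7 goes from triple to double.

The step drawn here, read from left to right, is a 1,3-dipolar cycloaddition of an azomethine imine to an alkyne.

How hard should this be? The forecaster reasoned that neither alkyl group would activate the triple bond. It reasoned that C5 and C7 would have to bend, at a cost in energy. An internal dialkyl alkyne should be a sluggish partner, and the forecaster expected a barrier above that of an activated terminal alkyne. For the reaction energy, the forecaster reasoned that two pi bonds would become two single bonds and that the charge separation in the dipole would be quenched. It expected a downhill reaction, tempered somewhat by lost conjugation in the dipole and by eclipsing in the new ring.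

One convention first: what follows is electronic energy at ωB97M-V/def2-TZVP on geometries from B3LYP-D3(BJ)/def2-SVP in the gas phase, with each barrier counted from the separated molecules, wherever nothing else is named. The step has a barrier of 10.2 kcal/mol in electronic energy above the separated molecules at ωB97M-V/def2-TZVP//B3LYP-D3(BJ)/def2-SVP in the gas phase. On the height of the climb, the blind forecast of 20.0 kcal/mol for the barrier in electronic energy above the separated molecules at ωB97M-V/def2-TZVP//B3LYP-D3(BJ)/def2-SVP in the gas phase was 9.8 kcal/mol too high.

Now the kinds of energy, one at a time. Zero-point energy is the vibrational energy a molecule keeps even in its lowest state, which a bare electronic energy leaves out. With that term in, the calculation has a barrier of 11.3 kcal/mol in electronic energy with zero-point energy above the separated molecules at ωB97M-V/def2-TZVP//B3LYP-D3(BJ)/def2-SVP in the gas phase. Enthalpy brings a barrier of 10.8 kcal/mol in enthalpy above the separated molecules at ωB97M-V/def2-TZVP//B3LYP-D3(BJ)/def2-SVP in the gas phase. Moving to free energy, the step shows a barrier of 25.5 kcal/mol in free energy (harmonic, 1 atm) above the separated molecules at ωB97M-V/def2-TZVP//B3LYP-D3(BJ)/def2-SVP in the gas phase. The low-mode treatment brings a barrier of 25.5 kcal/mol in free energy (low modes after Grimme, 1 atm) above the separated molecules at ωB97M-V/def2-TZVP//B3LYP-D3(BJ)/def2-SVP in the gas phase. A change of standard state gives a barrier of 23.6 kcal/mol in free energy (harmonic, 1 M) above the separated molecules at ωB97M-V/def2-TZVP//B3LYP-D3(BJ)/def2-SVP in the gas phase. Both changes at once come to a barrier of 23.6 kcal/mol in free energy (low modes after Grimme, 1 M) above the separated molecules at ωB97M-V/def2-TZVP//B3LYP-D3(BJ)/def2-SVP in the gas phase.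

Next question: where does the count start? The two partners also form a complex at the reactant end of the path, and that minimum is a zero of its own. Taking it as the zero, the same saddle point shows a barrier of 18.0 kcal/mol in electronic energy above the complex of the two partners at ωB97M-V/def2-TZVP//B3LYP-D3(BJ)/def2-SVP in the gas phase. On that zero, the free-energy count comes to a barrier of 21.0 kcal/mol in free energy (harmonic, 1 M) above the complex of the two partners at ωB97M-V/def2-TZVP//B3LYP-D3(BJ)/def2-SVP in the gas phase. Counted from the complex of the two partners the barrier in electronic energy at B3LYP-D3(BJ)/def2-SVP in the gas phase is 9.3 kcal/mol higher than counted from the separated molecules. The depth of the complex is no sharp number here: in a double-zeta basis close partners borrow each other's basis functions, and that lowers both the complex and the transition state by a few kcal/mol against the separated molecules.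

The path ends in `CC1=C(C2CCC2)CN2CCC(=O)N12`. The calculation finds a -49.5 kcal/mol reaction energy in electronic energy between the minima at the two ends of the path at ωB97M-V/def2-TZVP//B3LYP-D3(BJ)/def2-SVP in the gas phase. The double-zeta geometry level has a -49.2 kcal/mol reaction energy in electronic energy between the minima at the two ends of the path at B3LYP-D3(BJ)/def2-SVP in the gas phase. The step also shows a -58.3 kcal/mol reaction energy in electronic energy between the separate, relaxed molecules of the two sides at ωB97M-V/def2-TZVP//B3LYP-D3(BJ)/def2-SVP in the gas phase. The blind forecast of -42.0 kcal/mol for the reaction energy in electronic energy between the separate, relaxed molecules of the two sides at ωB97M-V/def2-TZVP//B3LYP-D3(BJ)/def2-SVP in the gas phase was 16.3 kcal/mol too high.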